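Two new bonds have to be made in `c1csc([C:7]#[N+:2][O-:6])c1.C[C:3]#[CH:5]>>C[c:3]1[o:6][n:2][c:7](-c2cccs2)[cH:5]1`: C7-C5 and O6-C3. C7 carries the sulfur-containing ring and is joined to N2 by a triple bond. O6 is bonded to N2, with a formal negative charge on O6 and a formal positive charge on N2. C3 carries the methyl group, C5 carries a hydrogen, and a triple bond joins the two. The two new bonds close a five-membered ring of C3, O6, N2, C7 and C5, with the methyl group on C3 and the sulfur-containing ring on C7.

As drawn, from left to right, this step is a 1,3-dipolar cycloaddition of a nitrile oxide to an alkyne.

At the saddle point between the two sides, the reacting atoms form a ring of five atoms. That saddle point and the minima on both sides were optimised at B3LYP-D3(BJ)/def2-SVP, and each other level named below is a single point on those structures. Two things are open. How high is the barrier at each level? And how far does each barrier lie from the one at the geometry's own level?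

The starting place is the level of the geometry. The level is B3LYP-D3(BJ)/def2-SVP in the gas phase, the energies are given in electronic energy and a barrier is counted from the separated molecules, unless something else is named. For this step the calculation gives a barrier of 10.5 kcal/mol at B3LYP-D3(BJ)/def2-SVP in the gas phase, in electronic energy, above the separated molecules.

Now the other levels, one functional after another, and within a functional one basis set after another. The B3LYP family comes in with a barrier of 13.5 kcal/mol at B3LYP/6-31G(d)//B3LYP-D3(BJ)/def2-SVP in the gas phase, in electronic energy, above the separated molecules. Its companion on the same basis set yields a barrier of 8.2 kcal/mol at B3LYP-D3(BJ)/6-31G(d)//B3LYP-D3(BJ)/def2-SVP in the gas phase, in electronic energy, above the separated molecules. Next in line stands a barrier of 12.2 kcal/mol at PBE0-D3(BJ)/def2-TZVP//B3LYP-D3(BJ)/def2-SVP in the gas phase, in electronic energy, above the separated molecules. The last pair opens with a barrier of 15.2 kcal/mol at ωB97X-D/6-311+G(d,p)//B3LYP-D3(BJ)/def2-SVP in the gas phase, in electronic energy, above the separated molecules and closes with a barrier of 16.5 kcal/mol at ωB97X-D/def2-TZVP//B3LYP-D3(BJ)/def2-SVP in the gas phase, in electronic energy, above the separated molecules.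

What separates the two sides of the step at these levels? The geometry's own level gives a reaction energy of -81.3 kcal/mol at B3LYP-D3(BJ)/def2-SVP in the gas phase, in electronic energy, between the separate, relaxed molecules of the two sides. The two single points of the B3LYP family give a reaction energy of -80.4 kcal/mol at B3LYP/6-31G(d)//B3LYP-D3(BJ)/def2-SVP in the gas phase, in electronic energy, between the separate, relaxed molecules of the two sides and a reaction energy of -85.8 kcal/mol at B3LYP-D3(BJ)/6-31G(d)//B3LYP-D3(BJ)/def2-SVP in the gas phase, in electronic energy, between the separate, relaxed molecules of the two sides. Next comes a reaction energy of -85.9 kcal/mol at PBE0-D3(BJ)/def2-TZVP//B3LYP-D3(BJ)/def2-SVP in the gas phase, in electronic energy, between the separate, relaxed molecules of the two sides. The list closes with a reaction energy of -83.0 kcal/mol at ωB97X-D/6-311+G(d,p)//B3LYP-D3(BJ)/def2-SVP in the gas phase, in electronic energy, between the separate, relaxed molecules of the two sides and a reaction energy of -82.8 kcal/mol at ωB97X-D/def2-TZVP//B3LYP-D3(BJ)/def2-SVP in the gas phase, in electronic energy, between the separate, relaxed molecules of the two sides.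

That leaves the second question, the distance of each barrier from the geometry's own level, taken in the same order. For the opening entry, in electronic energy in the gas phase, the change from B3LYP-D3(BJ)/def2-SVP to B3LYP/6-31G(d)//B3LYP-D3(BJ)/def2-SVP raises the barrier, counted from the separated molecules, by 3.0 kcal/mol. For its companion, in electronic energy in the gas phase, the change from B3LYP-D3(BJ)/def2-SVP to B3LYP-D3(BJ)/6-31G(d)//B3LYP-D3(BJ)/def2-SVP lowers the barrier, counted from the separated molecules, by 2.3 kcal/mol. Turning to the next entry, in electronic energy in the gas phase, the change from B3LYP-D3(BJ)/def2-SVP to PBE0-D3(BJ)/def2-TZVP//B3LYP-D3(BJ)/def2-SVP raises the barrier, counted from the separated molecules, by 1.7 kcal/mol. The final pair remains: in electronic energy in the gas phase, the change from B3LYP-D3(BJ)/def2-SVP to ωB97X-D/6-311+G(d,p)//B3LYP-D3(BJ)/def2-SVP raises the barrier, counted from the separated molecules, by 4.7 kcal/mol. And for the closing entry, in electronic energy in the gas phase, the change from B3LYP-D3(BJ)/def2-SVP to ωB97X-D/def2-TZVP//B3LYP-D3(BJ)/def2-SVP raises the barrier, counted from the separated molecules, by 6.0 kcal/mol.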